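`C[N:5]=[N+:3]=[N-:6].COC[C:1](C(=O)OC)=[CH2:4]`

Five atoms make up the ring in which the bonds change: C1 and C4 of the alkene, and N5, N3 and N6 of the azide. The azide is `C[N:5]=[N+:3]=[N-:6]`; N5 carries the methyl group, N3 is the central nitrogen with the formal positive charge, and N6 is the terminal nitrogen with the formal negative charge. The alkene is `COC[C:1](C(=O)OC)=[CH2:4]`; C4 is the methylene end, and C1 bears both the ester group and the methoxymethyl group.

The product, `COC[C@:1]1(C(=O)OC)[N:6]=[N:3][N:5](C)[CH2:4]1`, shows what has to happen. N5-C4 forms and N6-C1 forms, and these two new bonds close a five-membered ring. C4-C1 drops to a single bond. Within the azide, N3 stays joined to both of its nitrogen neighbours, N5-N3 drops to a single bond, and in the ring as drawn the double bond stands between N3 and N6.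

Several things are open. How far apart do the ends of the two partners stand where the stretch of bond changes opens? Where on that stretch does the transition state lie? How high is the barrier? Does the path pass through an intermediate on the way?

Two conventions come before any value. For the energies, the level is B3LYP-D3(BJ)/def2-SVP in the gas phase and the energies are given in electronic energy, unless something else is named; a barrier is counted from the complex of the two partners. For the bonds, bond orders are Wiberg bond orders in the IAO basis.

The place to look at now is the pair of gaps, one between the methyl-bearing nitrogen and the methylene carbon, the other between the terminal nitrogen and the substituted carbon. In the computed path, 4% into the stretch of the path in which the bonds change, the electronic energy at B3LYP-D3(BJ)/def2-SVP in the gas phase stands at 9.1 kcal/mol above the complex of the two partners; N5-C4 is 2.49 Å long (bond order 0.08), N6-C1 is 2.70 Å long (0.04).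

The same two gaps are the thing to watch further along, up to the top of the profile. At that point of the optimised path, 42% into that stretch the energy stands at 17.4 kcal/mol; N5-C4 is 2.04 Å long (bond order 0.39), N6-C1 is 2.31 Å long (0.27).

Where does this top stand among the bond changes? By the calculation's own measure, judged by how far the bond changes have come, the transition state is early.

Is there a resting place between the closing of one gap and the closing of the other? As to its form, the path has a single stage.

What remains is the height of the climb as a single figure. Along the path itself the calculation gives a barrier in electronic energy above the complex of the two partners at B3LYP-D3(BJ)/def2-SVP in the gas phase that comes to 17.4 kcal/mol. On the same geometries, a second treatment yields a barrier in electronic energy above the complex of the two partners at ωB97M-V/def2-TZVP//B3LYP-D3(BJ)/def2-SVP in the gas phase that comes to 20.2 kcal/mol.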